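How high is the barrier in this molecule? Here is the drawing to work from: `[CH2:4]1[CH2:7][N:1]([C@@H:6](CO)/C=C/c2ccc(cc2)Cl)[CH2:5][CH2:2][N:3]1c1ncc(cn1)C(NO)=O`. Start by walking the ring. The moving part is C2-C5-N1-C7-C4-N3, and a bond from N3 back to C2 closes the loop. The ring nitrogens face each other across it, with methylene carbons filling the remaining positions. N3 carries a pyrimidine ring, and the far side of that ring holds a hydroxamic acid. N1 carries C6, a branched carbon with a hydroxymethyl group and a styryl arm ending in a chlorophenyl ring. The motion is a piperazine ring leaving its chair. In the chair, C6 on N1 is equatorial. The ring starts as a chair and ends as a twist-boat. OrbMol v2 (a neural network potential) produced both geometries and energies.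

The forecaster took the cost as mainly torsional, with bonds forced to eclipse as the ring passed through a half-chair-like region. A plain carbon ring served as the yardstick, and the ring nitrogens, lacking axial hydrogens, were thought to trim both the barrier and the end a little by removing eclipsing and transannular contacts. At N3, the electron-poor pyrimidine seemed to flatten the nitrogen through conjugation, which helped the torsions out of the chair a little. That gain was partly handed back, the forecaster reasoned, as the conjugation had to be kept while the twisting shifted contacts between C2, C4 and the pyrimidine hydrogens, but the idea of such contacts was mistaken, since the pyrimidine positions flanking the attachment are nitrogens with no hydrogens. N1 was taken as pyramidal, its hydroxyl probably reaching back to the nitrogen lone pair in a weak hydrogen bond. The branched group at C6 was judged to find a pseudo-equatorial seat in the twist-boat, with little new crowding and most of that hydrogen bond surviving. The forecaster therefore settled on a barrier just under the carbon-ring value and a twist-boat about as far above the chair as in a plain carbon ring, treating the styryl arm and hydroxamic acid as remote spectators.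

Now for the calculated path. Counting starts at the starting minimum, with gas-phase electronic energy. The ring passes over a saddle point 7.0 kcal/mol above the start. The barrier comes from one starting conformer. The end lies 5.3 kcal/mol above the start, and the twist-boat sits behind a barrier of 1.7 kcal/mol for the way back. The potential imitates ωB97M-V in def2-TZVPD. Next, check the ring nitrogens by their angle sums. The total of the bond angles around N3 goes from about 360° in the chair to 360° at the saddle and to about 360° in the twist-boat. The sum of the three bond angles at N1 goes from about 335° in the chair to 333° at the transition state and to about 340° in the twist-boat. The other chair lies beyond this step and was left out. Time to score the forecast against those energies. On the barrier the forecaster named 9.5 kcal/mol, which is 2.5 kcal/mol too high. On the end minus the start the forecaster offered 5.2 kcal/mol, which is 0.1 kcal/mol too low.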